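Start with the structures as drawn: `Clc1ccc(/[C:3]([CH3:4])=[CH:8]/[CH:9]=[O:7])cc1>>Clc1ccc([C:3](=[CH2:4])/[CH:8]=[CH:9]\[OH:7])cc1`. C3 carries the para-chlorophenyl ring and the methyl carbon C4, and it is double-bonded to C8. C8 holds one hydrogen and is joined to C9, the aldehyde carbon, whose double bond goes to O7. H4 sits on C4 on the left of the arrow and on O7 on the right. As drawn, from left to right, this step is a [1,5] sigmatropic shift of hydrogen from a methyl group, cis to the carbonyl group, to the oxygen of an enone or enal, giving a dienol.

What has to change? H4-C4 breaks and H4-O7 forms. C4-C3 rises to a double bond, C3-C8 drops to a single bond, C8-C9 rises to a double bond, and C9-O7 drops to a single bond. All of this comes from the drawing, and a drawing carries no energy. Two questions remain open. How high is the saddle point between these two minima? And how much does that figure change when the level of theory changes?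

A careful reader first asks where the structures come from. The saddle point and the minima on both sides were optimised at B3LYP-D3(BJ)/def2-SVP in the gas phase, and each other level here is a single point on those geometries. The level is B3LYP-D3(BJ)/def2-SVP in the gas phase and the energies are given in electronic energy, unless something else is named; a barrier is counted from the reactant at its lowest located minimum.

What does the geometry's own level say about the climb? The calculation arrives at a barrier above the reactant at its lowest located minimum, in electronic energy at B3LYP-D3(BJ)/def2-SVP in the gas phase that comes to 26.2 kcal/mol. Does a second level give the same figure? The first single point returns a barrier above the reactant at its lowest located minimum, in electronic energy at M06-2X/6-31G(d)//B3LYP-D3(BJ)/def2-SVP in the gas phase that comes to 30.5 kcal/mol. A third level is worth asking as well, and the second single point returns a barrier above the reactant at its lowest located minimum, in electronic energy at PBE0-D3(BJ)/def2-SVP//B3LYP-D3(BJ)/def2-SVP in the gas phase that comes to 24.4 kcal/mol.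

The end of the path deserves the same scrutiny: what separates the aldehyde from the dienol? The optimised minima have a reaction energy of 9.2 kcal/mol between the reactant and the product, each at its lowest located minimum, in electronic energy at B3LYP-D3(BJ)/def2-SVP in the gas phase. The first single point brings a reaction energy of 11.0 kcal/mol between the reactant and the product, each at its lowest located minimum, in electronic energy at M06-2X/6-31G(d)//B3LYP-D3(BJ)/def2-SVP in the gas phase. The second brings a reaction energy of 8.4 kcal/mol between the reactant and the product, each at its lowest located minimum, in electronic energy at PBE0-D3(BJ)/def2-SVP//B3LYP-D3(BJ)/def2-SVP in the gas phase.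

What remains is the size of each gap in the barrier, measured against the geometry's own level and taken in the same order. From B3LYP-D3(BJ)/def2-SVP to M06-2X/6-31G(d)//B3LYP-D3(BJ)/def2-SVP the barrier, counted from the reactant at its lowest located minimum, rises by 4.3 kcal/mol; both barriers are in electronic energy in the gas phase. For the other single point, from B3LYP-D3(BJ)/def2-SVP to PBE0-D3(BJ)/def2-SVP//B3LYP-D3(BJ)/def2-SVP the barrier, counted from the reactant at its lowest located minimum, falls by 1.8 kcal/mol; both barriers are in electronic energy in the gas phase.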